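The alkene `C[CH:8]=[CH2:10]` carries a methyl group on C8, and C10 is a methylene end. In the peracid `Fc1cc(F)cc([C:6](=[O:3])[O:9][OH:1])c1`, the carbonyl carbon C6 bears O3 and the peroxy oxygen O9, O9 is joined to O1, and O1 carries H1. The aryl ring on C6 has two fluorine atoms, each meta to C6. The step as drawn is `C[CH:8]=[CH2:10].Fc1cc(F)cc([C:6](=[O:3])[O:9][OH:1])c1>>C[C@@H:8]1[CH2:10][O:1]1.Fc1cc(F)cc([C:6]([OH:3])=[O:9])c1`. The step drawn here, read from left to right, is an epoxidation of an alkene by a peracid (the Prilezhaev reaction). Read from the drawing, C10-O1 and C8-O1 form, O1-O9 and O1-H1 break, and H1-O3 forms. O9-C6 rises to a double bond. C6-O3 drops to a single bond, and C10-C8 drops to a single bond. O1 ends up joined to both C8 and C10, so a ring closes.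

From the structures one would expect the methyl group on C8 to raise the electron density of the double bond and speed the attack only a little. The forecaster reasoned that the two fluorine atoms would make the peracid a stronger electrophile and lower the barrier. It expected the transition state to be reasonably accessible in the gas phase. The forecaster reasoned that a weak oxygen-oxygen bond and a carbon-carbon pi bond would be traded for two strong carbon-oxygen bonds, and mistakenly counted a carbonyl as a further gain, though the new carbonyl only replaces the peracid's own. It thought the acid much more stable than the peracid. One would expect the step to be strongly exothermic.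

What remains is how high the saddle point stands. What follows is electronic energy at ωB97M-V/def2-TZVP on geometries from B3LYP-D3(BJ)/def2-SVP in the gas phase, with each barrier counted from the separated molecules, wherever nothing else is named. The calculation finds a barrier of 21.1 kcal/mol in electronic energy above the separated molecules at ωB97M-V/def2-TZVP//B3LYP-D3(BJ)/def2-SVP in the gas phase. The blind forecast of 15.0 kcal/mol for the barrier in electronic energy above the separated molecules at ωB97M-V/def2-TZVP//B3LYP-D3(BJ)/def2-SVP in the gas phase turned out 6.1 kcal/mol too low.

The same geometries can be taken to other levels. With the saddle point and the minima on both sides kept as optimised at B3LYP-D3(BJ)/def2-SVP, the barrier in electronic energy above the separated molecules in the gas phase comes to 11.0 kcal/mol at B3LYP-D3(BJ)/def2-SVP, 22.9 kcal/mol at M06-2X/6-311+G(d,p), 25.1 kcal/mol at M06-2X/def2-TZVP, 21.1 kcal/mol at ωB97X-D/def2-TZVP and 21.1 kcal/mol at ωB97M-V/def2-TZVP. Each of these barriers can be set against the value at the level of the geometries. Set against B3LYP-D3(BJ)/def2-SVP, M06-2X/6-311+G(d,p)//B3LYP-D3(BJ)/def2-SVP raises the barrier, counted from the separated molecules, by 11.9 kcal/mol; both barriers are in electronic energy in the gas phase. Next, set against B3LYP-D3(BJ)/def2-SVP, M06-2X/def2-TZVP//B3LYP-D3(BJ)/def2-SVP raises the barrier, counted from the separated molecules, by 14.1 kcal/mol; both barriers are in electronic energy in the gas phase. Last, set against B3LYP-D3(BJ)/def2-SVP, ωB97X-D/def2-TZVP//B3LYP-D3(BJ)/def2-SVP raises the barrier, counted from the separated molecules, by 10.1 kcal/mol; both barriers are in electronic energy in the gas phase.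

The path ends at the two products. The path has a reaction energy of -59.4 kcal/mol in electronic energy between the minima at the two ends of the path at ωB97M-V/def2-TZVP//B3LYP-D3(BJ)/def2-SVP in the gas phase. The same path shows a reaction energy of -60.2 kcal/mol in electronic energy between the minima at the two ends of the path at B3LYP-D3(BJ)/def2-SVP in the gas phase. The step carries a reaction energy of -51.1 kcal/mol in electronic energy between the separate, relaxed molecules of the two sides at ωB97M-V/def2-TZVP//B3LYP-D3(BJ)/def2-SVP in the gas phase. The blind forecast of -52.0 kcal/mol for the reaction energy in electronic energy between the separate, relaxed molecules of the two sides at ωB97M-V/def2-TZVP//B3LYP-D3(BJ)/def2-SVP in the gas phase turned out 0.9 kcal/mol too low, which counts as a hit.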